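The sulfide `CCOC(=O)C[S:5]C` carries on its sulfur S5 a methyl group and a methylene that bears the ester group. The alkyl halide `C[CH:3](C)[Br:4]` has C3 bonded to two methyl groups, one hydrogen and Br4. In the drawn step `CCOC(=O)C[S:5]C.C[CH:3](C)[Br:4]>>CCOC(=O)C[S@@+:5](C)[CH:3](C)C.[Br-:4]`, the S5-C3 bond forms and the C3-Br4 bond breaks. Both starting molecules are neutral; the products are a cation with three carbon substituents on S5 and a free bromide anion.

The step drawn here, read from left to right, is a bimolecular alkylation of a sulfide by an alkyl halide to a sulfonium salt.

From these structures the forecaster reasoned that the ester group would reduce the donor ability of S5 somewhat and make the attack a little slower. It reasoned that the branching at C3 would raise the barrier relative to a primary halide. The forecaster expected the good leaving group to hold the barrier in check. The forecaster also expected the continuum to stabilize the ions. It argued that the new sulfur-carbon bond would be weaker than the carbon-bromine bond lost, and that charge separation would still cost energy. The ester group should also make the sulfonium slightly less favourable. The forecaster concluded that the reaction would be mildly endothermic.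

The level is ωB97M-V/def2-TZVP//B3LYP-D3(BJ)/ma-def2-SVP (with p functions on hydrogen) in a conductor-like polarizable continuum model of acetonitrile and the energies are given in electronic energy, unless something else is named; a barrier is counted from the separated molecules; the geometries were optimised in that medium too.

Attack of S5 on C3 meets a barrier of 20.5 kcal/mol in electronic energy above the separated molecules at ωB97M-V/def2-TZVP//B3LYP-D3(BJ)/ma-def2-SVP (with p functions on hydrogen) in a conductor-like polarizable continuum model of acetonitrile. The blind forecast of 24.0 kcal/mol for the barrier in electronic energy above the separated molecules at ωB97M-V/def2-TZVP//B3LYP-D3(BJ)/ma-def2-SVP (with p functions on hydrogen) in a conductor-like polarizable continuum model of acetonitrile came out 3.5 kcal/mol too high.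

That electronic figure is the starting point for the other kinds of energy. The zero-point energy comes in next, and the calculation arrives at a barrier of 20.2 kcal/mol in electronic energy with zero-point energy above the separated molecules at ωB97M-V/def2-TZVP//B3LYP-D3(BJ)/ma-def2-SVP (with p functions on hydrogen) in a conductor-like polarizable continuum model of acetonitrile.

The enthalpy of activation is the difference in heat content between the saddle point and the starting molecules, which takes in the thermal motion of the nuclei and the pressure-volume term. Going from electronic energy to enthalpy at B3LYP-D3(BJ)/ma-def2-SVP (with p functions on hydrogen) in a conductor-like polarizable continuum model of acetonitrile moves the barrier, counted from the separated molecules, by 0.2 kcal/mol, which counts as about the same. The saddle point then stands at a barrier of 20.7 kcal/mol in enthalpy above the separated molecules at ωB97M-V/def2-TZVP//B3LYP-D3(BJ)/ma-def2-SVP (with p functions on hydrogen) in a conductor-like polarizable continuum model of acetonitrile.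

Free energy is the next kind on the way: going from electronic energy to free energy (harmonic, 1 atm) at B3LYP-D3(BJ)/ma-def2-SVP (with p functions on hydrogen) in a conductor-like polarizable continuum model of acetonitrile raises the barrier, counted from the separated molecules, by 9.7 kcal/mol. This places the saddle point at a barrier of 30.2 kcal/mol in free energy (harmonic, 1 atm) above the separated molecules at ωB97M-V/def2-TZVP//B3LYP-D3(BJ)/ma-def2-SVP (with p functions on hydrogen) in a conductor-like polarizable continuum model of acetonitrile. A different treatment of the low modes gives a barrier of 32.2 kcal/mol in free energy (low modes after Grimme, 1 atm) above the separated molecules at ωB97M-V/def2-TZVP//B3LYP-D3(BJ)/ma-def2-SVP (with p functions on hydrogen) in a conductor-like polarizable continuum model of acetonitrile.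

The standard state is the remaining choice. With the harmonic treatment, the change of standard state leads to a barrier of 28.3 kcal/mol in free energy (harmonic, 1 M) above the separated molecules at ωB97M-V/def2-TZVP//B3LYP-D3(BJ)/ma-def2-SVP (with p functions on hydrogen) in a conductor-like polarizable continuum model of acetonitrile. With the low modes after Grimme, the same change leads to a barrier of 30.3 kcal/mol in free energy (low modes after Grimme, 1 M) above the separated molecules at ωB97M-V/def2-TZVP//B3LYP-D3(BJ)/ma-def2-SVP (with p functions on hydrogen) in a conductor-like polarizable continuum model of acetonitrile.

The step then runs on to its products. The path ends with a reaction energy in electronic energy between the minima at the two ends of the path at ωB97M-V/def2-TZVP//B3LYP-D3(BJ)/ma-def2-SVP (with p functions on hydrogen) in a conductor-like polarizable continuum model of acetonitrile that comes to -5.7 kcal/mol. The level of the geometries gives a reaction energy in electronic energy between the minima at the two ends of the path at B3LYP-D3(BJ)/ma-def2-SVP (with p functions on hydrogen) in a conductor-like polarizable continuum model of acetonitrile that comes to -6.6 kcal/mol. The full step yields a reaction energy in electronic energy between the separate, relaxed molecules of the two sides at ωB97M-V/def2-TZVP//B3LYP-D3(BJ)/ma-def2-SVP (with p functions on hydrogen) in a conductor-like polarizable continuum model of acetonitrile that comes to -1.6 kcal/mol. The blind forecast of 4.0 kcal/mol for the reaction energy in electronic energy between the separate, relaxed molecules of the two sides at ωB97M-V/def2-TZVP//B3LYP-D3(BJ)/ma-def2-SVP (with p functions on hydrogen) in a conductor-like polarizable continuum model of acetonitrile came out 5.6 kcal/mol too high.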